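Notes to self on `O=[CH:9][O:2][C@H:3]1O[C:6]1=O>>O=[CH:9][C:6](=O)O[CH:3]=[O:2]`. Read the drawing of the reactant `O=[CH:9][O:2][C@H:3]1O[C:6]1=O` before anything else. It holds a three-membered ring made of C3, a ring oxygen and C6. C6 carries a carbonyl oxygen outside the ring. C3 carries a hydrogen and the oxygen O2, and O2 is tied to the formyl carbon C9, which has its own carbonyl oxygen and a hydrogen. So every reacting carbon has at least one oxygen next to it, and C3 has two.

Now the product `[O:2]=[CH:3]O[C:6](=O)[CH:9]=O`. The former ring oxygen sits between C6 and C3 as before, but the ring is gone. C6-C3 breaks. C9-O2 breaks. C6-C9 forms, which puts the formyl group on the carbonyl carbon C6. C3-O2 rises to a double bond, so C3 becomes a formate-type carbon with its hydrogen. The four atoms C3, O2, C9 and C6 are the ones that trade partners, and at the transition state they make a ring of four atoms. In effect the formyl group changes its anchor from O2 to C6 while the small ring opens.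

What would one expect from the structures alone? The forecaster reasoned that the ring bond between C6 and C3 is weak and that cutting it is electronically comfortable. It reasoned that C3 could take on cationic character between its two oxygens, and that C6 could carry the extra electron density needed to attack C9. The forecaster concluded that C6-C3 would be further along than C6-C9 at the transition state. It expected C6-C3 to be stretched a good deal and C6-C9 to be somewhat longer than that. On the height, the forecaster thought that four-centre shifts are costly in themselves, but that the opening of the small ring and the push-pull arrangement of charge should pull the barrier down to a middling value.

Geometry of the saddle point next. The calculation gives C6-C3 at 1.80 Å and C9-O2 at 1.78 Å and C6-C9 at 2.07 Å at the transition state. On the ring bond: the forecast of 2.05 Å for C6-C3 came out 0.25 Å too long. On the new carbon-carbon bond: the forecast of 2.15 Å for C6-C9 came out 0.08 Å too long, which counts as a hit.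

How far has each bond come? A word on terms: by bond order is meant the Wiberg bond order in the IAO basis, by charge the IAO charge, at B3LYP-D3(BJ)/def2-SVP on the data set's geometries. For the two breaking bonds, C6-C3 has made 52% of its change in bond order at the transition state, and C9-O2 has made 59% of its change in bond order. For the forming bond, C6-C9 has made 35% of its change in bond order. The calculation also says that the bond order of C6-C3 at the transition state, 0.43, and that of C9-O2, 0.45, are about the same. Comparing the formyl carbon's two contacts: at the transition state, C6-C9 is less advanced than C9-O2. On the ring bond against the new bond: the blind forecast that C6-C3 would be further along than C6-C9 at the transition state has the numbers leaning in its favour: they put C6-C3 ahead, though not by enough on every measure for a firm call. The fourth bond of the ring shows up as C3-O2 with a bond order of 1.41 at the transition state. Where does the saddle point stand between the two sides? The calculation finds that the three forming and breaking bonds have made 49% of their change in bond order on average, and this is a central transition state.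

Does the charge picture show a strong separation? The calculation puts 0.35 e on C3 at the transition state, 0.36 e on C6 and 0.31 e on C9. The oxygen of the four-atom ring carries -0.39 e on O2.

Now the energies, with the convention stated once: barriers are counted from the reactant as the data set optimised it on its own; unless something else is named they are given in electronic energy, in the gas phase, at B3LYP-D3/TZVP. Bond orders and charges are ours, at B3LYP-D3(BJ)/def2-SVP on the geometries of the RGD1 data set; the energies are that set's own, at B3LYP-D3/TZVP; the set assigned the saddle point to this reaction with a trained classifier, and it reports no path followed from it at a DFT level. The data set lists this step in the opposite direction: the side told here as the reactant is the one that it lists as the product, and the barrier told here is counted from the data set's own energies of the saddle point and of that side.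

How high is the climb? The calculation gives a barrier of 61.6 kcal/mol in electronic energy at B3LYP-D3/TZVP in the gas phase (above the reactant as the data set optimised it on its own). On the height: the blind forecast of 28.0 kcal/mol for the barrier in electronic energy at B3LYP-D3/TZVP in the gas phase (above the reactant as the data set optimised it on its own) came out 33.6 kcal/mol too low. For the two sides against each other the calculation gives a reaction energy in electronic energy at B3LYP-D3/TZVP in the gas phase (between the molecules of the two sides, each as the data set optimised it on its own) that comes to -18.0 kcal/mol. For the way back the calculation gives a reverse barrier of 79.6 kcal/mol in electronic energy at B3LYP-D3/TZVP in the gas phase (above the product as the data set optimised it on its own).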